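`Fc1ccc([C:4]2=[C:1](Cl)[C:5](=[O:8])[C:2](=[O:9])[O:7]2)cc1>>[O+:9]#[C-:2].Fc1ccc([C:4](=[O:7])[C:1](Cl)=[C:5]=[O:8])cc1`

`CC(=O)OC[C:4]1=[C:1](Cl)[C:5](=[O:8])[C:2](=[O:9])[O:7]1>>CC(=O)OC[C:4]([C:1](Cl)=[C:5]=[O:8])=[O:7].[C-:2]#[O+:9]`

Taken from left to right as drawn, the one reaction is a loss of carbon monoxide from a furan-2,3-dione to an alpha-oxoketene and so is the other.

Same in both the 4-fluorophenyl member and the acetoxymethyl member: one molecule on the left-hand side, two on the right-hand side, and the same labelled atoms in the same roles. The left-hand molecule has a five-membered ring. That ring runs C4, C1, C5, C2, O7 and back to C4, with a double bond between C4 and C1, and with O8 on C5 and O9 on C2 as carbonyl oxygens. On the right-hand side the ring is gone: O7-C2 breaks and C2-C5 breaks. C2 and O9 stand alone as carbon monoxide, drawn with a triple bond, a negative formal charge on C2 and a positive one on O9. The other right-hand molecule is an open chain. O7-C4 rises to a double bond, which makes C4 a ketone carbon. C1-C4 drops to a single bond. C5-C1 rises to a double bond, and C1, C5 and O8 form the ketene end. No atom pair unbonded on the left-hand side is newly bonded on the right-hand side.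

The one changed group sits on C4 on both sides, directly on an atom whose bonds change. C4 is not an end of either broken bond, but it is bonded to O7, which is. In the 4-fluorophenyl member, a benzene ring is attached to C4, with the fluorine para to that attachment. In the acetoxymethyl member, a methylene carbon is attached to C4, and the ester oxygen is attached to that methylene. Carbon monoxide carries no part of the group.

Both reaction energies are defined alike: the difference between the separate, relaxed molecules of the two sides, with the left-hand side subtracted; only the kind of energy changes; level and medium stay B3LYP-D3(BJ)/def2-SVP and the gas phase; lower means more negative or less positive, and a lower member is named only where the two differ by more than 1.0 kcal/mol; structures are not part of the comparison: reactants and products are those of B3LYP-D3(BJ)/def2-SVP, and so are the harmonic frequencies; in the free energies the temperature is 298.15 K and each molecule is an ideal gas at 1 atm; both reactions split one molecule into two; the entropy gained with the new free motion enters only the free energy, with a minus sign.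

The 4-fluorophenyl member's reaction energy in electronic energy amounts to 29.0 kcal/mol, the acetoxymethyl member's to 22.1 kcal/mol; the two differ by 6.9 kcal/mol, with the acetoxymethyl member the lower.

The reaction energies in free energy are 13.3 kcal/mol (the 4-fluorophenyl member) and 6.2 kcal/mol (the acetoxymethyl member): the acetoxymethyl member is lower in reaction energy by 7.1 kcal/mol.

On paper, the acetoxymethyl member's reaction forwards and the 4-fluorophenyl member's backwards add up to an exchange, whose energy is the acetoxymethyl member's reaction energy less the 4-fluorophenyl member's.

As the kind of energy changes, the 4-fluorophenyl member's reaction energy shifts by -15.7 kcal/mol, the acetoxymethyl member's by -15.9 kcal/mol; the difference reads -6.9 kcal/mol in electronic energy and -7.1 kcal/mol in free energy and so changes by 0.2 kcal/mol.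

Within the class (341 counted pairs from 235 reactions), 0.3 kcal/mol is the median size of a difference's change, 15.7 kcal/mol that of a reaction energy's shift; in eight pairs out of ten the change is 0.6 kcal/mol or less; of 196 pairs with a lower member in electronic energy, that member is still the lower in free energy in 188, the other one in none, and the call is too close in 8; that count includes this pair.

In the case of one more pair from this class, the difference in electronic energy serves as the estimate in free energy, to within 0.6 kcal/mol eight times out of ten; of the 196 ranked pairs the ranking survives in 188; the 0.3 kcal/mol of a difference compares with 15.7 kcal/mol for a reaction energy on its own: at least double; what is measured is the change of the kind of energy, not the error of the harmonic treatment.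

For this pair the rule is off by 0.2 kcal/mol, a miss within the 0.6 kcal/mol that covers eight pairs in ten; in electronic energy as in free energy, the lower reaction energy belongs to the acetoxymethyl member.

How often such an estimate holds was counted on some computed cases of the class; for further cases it may hold less often.

The electronic reaction energies are better taken from ωB97M-V/def2-TZVP, which on the same geometries gives +20.5 kcal/mol for the 4-fluorophenyl member and +16.0 kcal/mol for the acetoxymethyl member.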